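The alkyne `CC(C)(Br)[C:8]#[CH:9]` has two different carbons in its triple bond. C9 is the terminal carbon and carries one hydrogen as its sole substituent, whereas C8 is bonded to a tertiary carbon that bears a bromine and two methyl groups. The partner `C[S:4][OH:7]` has a methyl group and a hydroxyl group on its sulfur, S4, and the hydroxyl hydrogen, H7, sits on O7. S4 and H7 can add across the triple bond in two ways, and each way forms two bonds and breaks one.

The path named sulfur at less substituted carbon is drawn as `CC(C)(Br)[C:8]#[CH:9].C[S:4][OH:7]>>CC(C)(Br)/[CH:8]=[CH:9]/[S@@:4](C)=[O:7]`. Here C9-S4 and C8-H7 form and O7-H7 breaks, which gives `C[S@@](=O)/C=C/C(C)(C)Br`, with one hydrogen on each alkene carbon. The path named sulfur at more substituted carbon is drawn as `CC(C)(Br)[C:8]#[CH:9].C[S:4][OH:7]>>CC(C)(Br)[C:8](=[CH2:9])[S@@:4](C)=[O:7]`. Here C8-S4 and C9-H7 form and O7-H7 breaks, which gives `[CH2:9]=[C:8]([S@@:4](C)=[O:7])C(C)(C)Br`, where C8 carries both the sulfur and the tertiary carbon, and C9 ends as a methylene end. In both products the former triple bond is drawn as a double bond, and the sulfur-oxygen bond, drawn single in the reactant, is drawn double.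

The fork raises several questions. What do the changing bonds measure at each transition state? How far have the new bonds come there? How high is each barrier, and which of the two is the lower? Do the two transition states differ in the transfer of the hydrogen, or in the bonding of the sulfur?

Take the attack on the terminal carbon. S4 approaching C9 and H7 leaving O7 give a structure with 1.57 Å for C8-H7 and 2.29 Å for C9-S4 and 1.10 Å for O7-H7 at the transition state of the sulfur at less substituted carbon path. To describe the progress of these bonds, note that bond orders are Wiberg bond orders in the IAO basis, at B3LYP-D3(BJ)/def2-SVP. On this route, C9-S4 has covered 51% of the way to its product bond order at the transition state of the sulfur at less substituted carbon path, and C8-H7 has covered 28% of the way to its product bond order.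

Now take the attack on the internal carbon. S4 approaching C8 and H7 passing from O7 to C9 give a structure with 1.52 Å for C9-H7 and 2.35 Å for C8-S4 and 1.11 Å for O7-H7 at the transition state of the sulfur at more substituted carbon path. The same two questions of progress apply to this geometry: C8-S4 has covered 48% of the way to its product bond order, and C9-H7 has covered 32% of the way to its product bond order.

The heights of these two structures come next, and unless something else is named, an energy here is an electronic energy at ωB97M-V/def2-TZVP on geometries from B3LYP-D3(BJ)/def2-SVP in the gas phase and a barrier is counted from the separated molecules. Going from the sulfur at less substituted carbon path to the sulfur at more substituted carbon path lowers the barrier in electronic energy above the separated molecules at ωB97M-V/def2-TZVP//B3LYP-D3(BJ)/def2-SVP in the gas phase by 1.4 kcal/mol, from 12.0 kcal/mol to 10.6 kcal/mol. The sulfur at more substituted carbon path is favoured over the sulfur at less substituted carbon path, of the paths computed.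

What separates the two transition states? The departing hydrogen is the natural place to begin: the two paths are about the same in the O7-H7 distance and the share of its change in bond order that O7-H7 has made, all at the transition state. The next question concerns the order of the three changing bonds within each path. C9-S4 is further along than C8-H7 at the transition state of the sulfur at less substituted carbon path, and at the transition state of the sulfur at less substituted carbon path, C9-S4 is further along than O7-H7. For the two bonds to H7 on this route, O7-H7 and C8-H7 are about equally far along at the transition state of the sulfur at less substituted carbon path. The rival route can be read in the same way: at the transition state of the sulfur at more substituted carbon path, C9-H7 is less advanced than C8-S4, and C8-S4 is further along than O7-H7 at the transition state of the sulfur at more substituted carbon path. Its two bonds to H7 compare as follows: at the transition state of the sulfur at more substituted carbon path, O7-H7 and C9-H7 are about equally far along.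

Where do these structures stand along the reaction coordinate? The transition state is early in both paths.

The two products remain to be compared. For the overall change from the separate molecules to each alkene, the reaction energy in electronic energy between the separate, relaxed molecules of the two sides at ωB97M-V/def2-TZVP//B3LYP-D3(BJ)/def2-SVP in the gas phase on the sulfur at more substituted carbon path, -30.7 kcal/mol, is higher than that on the sulfur at less substituted carbon path, -32.9 kcal/mol.

The geometry method also supplies barriers of its own, and a reader can set them beside the gap given above: the barrier in electronic energy above the separated molecules at B3LYP-D3(BJ)/def2-SVP in the gas phase on the sulfur at less substituted carbon path, 6.7 kcal/mol, is higher than that on the sulfur at more substituted carbon path, 4.2 kcal/mol.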